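Two bonds have to break in `CC(=O)N(C)[C@H]1C[C@H:3]2[N:5]=[N:9][C@:7]1(C)[N:1]=[N:6]2>>CC(=O)N(C)[C@H]1C[CH:3]=[N:5][N:9]=[C:7]1C.[N:6]#[N:1]`: C7-N1 and N6-C3. The drawing joins no pair of atoms that stood apart in the reactant, so what has to be made is extra bonding between atoms that are already neighbours. C3-N5 rises to a double bond, C7-N9 rises to a double bond, and N5-N9 drops to a single bond. N1 and N6 leave as `N#N`, and the ring left behind is `CC(=O)N(C)[C@H]1C[CH:3]=[N:5][N:9]=[C:7]1C`. C7 carries a methyl group and C3 a hydrogen. The carbon next to C7 bears the amide nitrogen with its methyl and acetyl groups, and a methylene carbon links that carbon to C3. All of these stay as drawn.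

The step drawn here, read from left to right, is a retro-Diels-Alder loss of dinitrogen from the bicyclic adduct of an azine and an alkene.

How high is the saddle point between these two structures? And how many numbers can answer to the words "the barrier" for one and the same saddle point?

A height needs a convention. The level is ωB97M-V/def2-TZVP//B3LYP-D3(BJ)/def2-SVP in the gas phase and the energies are given in electronic energy, unless something else is named; a barrier is counted from the reactant at its lowest located minimum. For this loss of dinitrogen, the calculation finds a 12.5 kcal/mol barrier at ωB97M-V/def2-TZVP//B3LYP-D3(BJ)/def2-SVP in the gas phase, in electronic energy, above the reactant at its lowest located minimum.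

Does that figure stay put when the geometries are kept and only the energy is evaluated anew? The saddle point and both minima can be carried unchanged to other levels. The barrier in electronic energy above the reactant at its lowest located minimum in the gas phase, always with the saddle point and the minima on both sides as optimised at B3LYP-D3(BJ)/def2-SVP, comes to 9.7 kcal/mol at B3LYP-D3(BJ)/def2-SVP, 8.8 kcal/mol at B3LYP/6-31G(d), 9.6 kcal/mol at B3LYP-D3(BJ)/6-31G(d), 12.8 kcal/mol at ωB97X-D/6-311+G(d,p) and 12.5 kcal/mol at ωB97M-V/def2-TZVP.

How far does each alternative stand from the level at which the geometries themselves were optimised? That level now serves as the reference. With the first alternative, going from B3LYP-D3(BJ)/def2-SVP to B3LYP/6-31G(d)//B3LYP-D3(BJ)/def2-SVP, in electronic energy in the gas phase, moves the barrier, counted from the reactant at its lowest located minimum, by 0.9 kcal/mol, which counts as about the same. For the second, going from B3LYP-D3(BJ)/def2-SVP to B3LYP-D3(BJ)/6-31G(d)//B3LYP-D3(BJ)/def2-SVP, in electronic energy in the gas phase, moves the barrier, counted from the reactant at its lowest located minimum, by 0.1 kcal/mol, which counts as about the same. One comparison remains: going from B3LYP-D3(BJ)/def2-SVP to ωB97X-D/6-311+G(d,p)//B3LYP-D3(BJ)/def2-SVP, in electronic energy in the gas phase, raises the barrier, counted from the reactant at its lowest located minimum, by 3.1 kcal/mol.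

Where does the step lead, once the dinitrogen has left and the ring holds its two new double bonds? The path ends with a -35.3 kcal/mol reaction energy at B3LYP-D3(BJ)/def2-SVP in the gas phase, in electronic energy, between the minima at the two ends of the path. The calculation also finds a -37.8 kcal/mol reaction energy at ωB97M-V/def2-TZVP//B3LYP-D3(BJ)/def2-SVP in the gas phase, in electronic energy, between the minima at the two ends of the path.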